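Here is the molecule: `[CH3:3][C:7]([NH:2][c:1]1c(c(N2CCCCC2)c2C[C@H](O)C(C)(Oc2[cH:5]1)C)[N+](=O)[O-])=[O:4]` Start at the saturated ring, on the carbon with a pair of methyl groups. That carbon is bonded to the ring oxygen on one side and, on the other, to a carbon with a hydroxyl group, the stereocentre of the drawing. A methylene group then joins this ring to the benzene ring. Walk around the benzene ring from there: the next carbon holds a piperidine through its nitrogen, the one after holds a nitro group, and the one after that is C1. C1 sits between the nitro-bearing carbon and C5, the only ring carbon with a hydrogen. On C1 hangs N2, which carries H2 and the acetyl carbon C7, and C7 holds O4 and the methyl C3. The step is a turn around the bond from carbon to nitrogen in an N-aryl amide. The axis is C7-N2, with the ring on one end and the acetyl group on the other. The side of O4 is held by C1 before the turn and by H2 after the turn. Both energies and geometries stem from OrbMol v2, a neural network potential.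

The forecaster read the start, with C1 beside O4, as the ordinary arrangement of a secondary anilide, the ring lying roughly in the amide plane. There H2 pointed toward an oxygen of the neighbouring nitro group in an internal hydrogen bond, and O4 sat near the hydrogen on C5 in a weak contact, which together promised a well-stabilised minimum. The end form, the forecaster reasoned, put H2 beside O4 and pushed the ring against the methyl C3, forcing the ring out of the amide plane and costing conjugation, the contact at C5 and part of the hydrogen bond. That placed the end form above the start by the usual price of this change in simple amides, plus extra for the clash and the lost contacts. For the barrier, the forecaster weighed the overlap between the nitrogen lone pair and the carbonyl, which had to break; the electron-poor nitro-bearing ring already competed for that lone pair, weakening the partial double bond and bringing the barrier below that of an alkyl amide. Losing the hydrogen bond at the saddle was judged to push it back up somewhat. At the saddle itself, the forecaster pictured N2 going pyramidal and C7-N2 becoming almost a single bond.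

Now the calculation. C7-N2 runs from 1.38 Å through 1.45 Å in the transition structure to 1.38 Å. The guess for the axis at the transition state, 1.44 Å, came out 0.01 Å too short. At the transition state the dihedral angle O4-C7-N2-H2 comes to 72°; it is about 180° before the turn and about 15° after the turn. At the transition state the torsion O4-C7-N2-C1 comes to -74°; it is about 0° before the turn and about 180° after the turn. At the saddle point both groups on N2 lean toward O4, one on each face of the carbonyl plane. The sum of the three bond angles at N2 reads about 350° at the saddle, against 360° before the turn and 358° after the turn. Just one of the two ways over the top was computed. At the transition state C7-C3 comes to 1.50 Å; it is 1.51 Å before the turn and 1.51 Å after the turn. On the ring side, the link to C1 takes part as well. A turn about N2-C1 comes with the motion. The departure from flat about N2-C1 passes from about 15° before the turn to about 25° at the transition state and to about 45° after the turn. The potential stands in for ωB97M-V/def2-TZVPD.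

Then the energies. Counting starts at the starting minimum, with gas-phase electronic energy. The turn crosses a barrier of 15.5 kcal/mol. The path began from one initial conformer. On the barrier the forecaster offered 16.0 kcal/mol, which is 0.5 kcal/mol too high. Counted from the start, the final form is 6.2 kcal/mol higher. The guess of 5.5 kcal/mol for end minus start proved 0.7 kcal/mol too low. The end form sits behind a return barrier of 9.3 kcal/mol.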